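What can I say about this barrier before anything is computed for this molecule? I start with the drawings.

One reactant is `[H]/[C-:5]=[N+:3](\N)C(N)=O`. C5 carries a formal negative charge and one hydrogen. It is drawn with a double bond to N3, which carries the formal positive charge. N3 also holds an amino group and the carbon of a carboxamide group. The other reactant is methane, `[CH4:1]`. The product is `NC(=O)[N:3](N)[CH2:5][CH3:1]`. There C5 has become a saturated carbon inside an ethyl group on N3.

Now I list the bonds. C5-H1 forms. C5-C1 forms. C1-H1 breaks. Both ends of the broken bond land on C5. C5, C1 and H1 make a three-membered ring at the saddle point, and N3 stands outside that ring. C5-N3 drops to a single bond in the drawing.

I have the event. To what family does it belong, and over which reactions are that family's numbers counted?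

The class is defined by the bonds that form, break and change their bond order (C5-H1 and C5-C1 form, C1-H1 breaks, and C5-N3 changes its bond order), by two reactant molecules and by the RGD1 data set, computed anew at B3LYP-D3(BJ)/def2-SVP; nothing else is shared by rule. The numbers of the class are counted over 36 of the reactions of this class from the RGD1 data set that we have computed anew, each with a path of our own that joins its two ends.

Before I take an energy I fix the convention: energies are given in electronic energy at ωB97M-V/def2-TZVP//B3LYP-D3(BJ)/def2-SVP in the gas phase, unless something else is named, and a barrier is counted from the complex of the two partners.

How high does the family sit? My anchor is a median barrier of the class of 29.7 kcal/mol in electronic energy above the complex of the two partners. That is a median, and it describes the family.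

What does it become for my case? Here the class card's estimate of 29.8 kcal/mol for the barrier in electronic energy above the complex of the two partners at ωB97M-V/def2-TZVP//B3LYP-D3(BJ)/def2-SVP in the gas phase, made without this reaction, came out 1.3 kcal/mol too high. How far can I trust such a number? The card carries a mean absolute error of 5.3 kcal/mol for the card's own estimate of the barrier in electronic energy (the median of the other members), each member left out in turn.

Now the molecule itself. For this insertion the calculation finds a barrier of 28.5 kcal/mol in electronic energy above the complex of the two partners at ωB97M-V/def2-TZVP//B3LYP-D3(BJ)/def2-SVP in the gas phase. Where does the path end? The product side lies at a reaction energy of -51.5 kcal/mol in electronic energy between the minima at the two ends of the path at ωB97M-V/def2-TZVP//B3LYP-D3(BJ)/def2-SVP in the gas phase. And where on the path does the saddle point stand? By the calculation, this is a late transition state.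

The lengths remain. What does the family show for the three bonds of the ring? Its saddle points have a median C5-H1 length of 1.22 Å at the transition states of the class, a median C5-C1 length of 2.30 Å and a median C1-H1 length of 1.45 Å. The spread I can quote is a 90th-percentile C5-C1 length of 2.43 Å and a 10th-percentile C1-H1 length of 1.36 Å.

I go bond by bond. For the new bond to hydrogen, the class card's estimate of 1.22 Å for C5-H1 at the transition state, made without this reaction, came out 0.01 Å too long. For the new carbon-carbon bond, the class card's estimate of 2.30 Å for C5-C1 at the transition state, made without this reaction, came out 0.11 Å too long. For the bond that methane gives up, the class card's estimate of 1.45 Å for C1-H1 at the transition state, made without this reaction, came out 0.05 Å too long. The optimised saddle point of this reaction has 1.21 Å for C5-H1 and 2.19 Å for C5-C1 and 1.40 Å for C1-H1 at the transition state.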